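Seeing `c1cccc2[C@H]3[C@H](CC[N:4]3Cc3ccc(cc3)C)[C@H]3CCCN3c21.[CH2:7](C=C)[Br:6]>>C=C[CH2:7][N@+:4]1(Cc2ccc(C)cc2)CC[C@@H]2[C@H]3CCCN3c3ccccc3[C@@H]21.[Br-:6]`, the forecaster thought of charge.

What happens here is a halide displacement at carbon by a tertiary amine. The drawing joins N4, the ring nitrogen that bears the p-methylbenzyl group, to C7, the methylene carbon of the allyl bromide that holds Br6. N4-C7 forms and C7-Br6 breaks. The forecaster reasoned that two neutral partners would have to separate charge with no outside help.

How far should C7-Br6 stretch at the transition state? The forecaster expected the departing bromide to carry a large share of a negative charge. It reasoned that the bond should therefore stretch well past its normal length.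

What of N4-C7? The forecaster judged that this bond should stay long at the transition state. It reasoned that N4 would be unable to approach closely because of the groups beside it.

How high should the barrier be? The forecaster thought that the vinyl group next to C7 should help the transition state and that bromide should leave readily. It argued that the large amine could spread the positive charge. It expected the groups around N4 to work the other way, and it concluded that the balance should lean toward the lowering effects.

Now the calculation. Both geometries and energies were produced by OrbMol v2, which is a neural network potential. Gas-phase free energy (low modes after Grimme, 298 K, 1 atm) is meant, counted from the complex of the two partners, unless said otherwise.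

How high is the climb? The reacting pair faces a barrier of 33.0 kcal/mol. The blind guess of 17.0 kcal/mol for the barrier was 16.0 kcal/mol too low. One starting conformer lies behind the barrier.

What does the saddle point look like? Around C7 the geometry has an angle N4-C7-Br6 of 160° at the saddle point. GFN2-xTB gave both the charges and the Wiberg bond orders. The two changing bonds show an N4-C7 bond order of 0.37 in the transition structure beside a C7-Br6 bond order of 0.41.

And the lengths? On the nitrogen side, the calculation yields N4-C7 of length 1.53 Å at the product end of the path and N4-C7 at 2.00 Å at the saddle point. The guess of 2.13 Å for N4-C7 proved 0.13 Å too long.

On the bromine side, the optimised structures show a C7-Br6 length of 1.96 Å at the reactant end and C7-Br6 at 2.62 Å at the saddle. The guess of 2.48 Å for C7-Br6 turned out 0.14 Å too short. The potential approximates ωB97M-V/def2-TZVPD.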